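What could the forecaster see, and what not? It could see the structures and the bonds that change; it could see no number of the calculation. The step as drawn is `C[C:9](C)=[CH2:6].Fc1c(F)c(F)c([C:10](=[O:2])[O:8][OH:5])c(F)c1F>>C[C:9]1(C)[CH2:6][O:5]1.Fc1c(F)c(F)c([C:10]([OH:2])=[O:8])c(F)c1F`. As drawn, from left to right, this step is an epoxidation of an alkene by a peracid (the Prilezhaev reaction). Partner A is `[CH2:6]=[C:9](C)C`, which bears C6 and C9, and partner B is `[O:2]=[C:10]([O:8][OH:5])c1c(F)c(F)c(F)c(F)c1F`, which bears H5, O2, O5, O8 and C10.

What does the drawing itself give? C9 bears two methyl groups and C6 is a methylene end. C10 of partner B stands on a ring with five fluorine atoms. O5 must form new bonds to C6 and to C9. O5-O8 breaks, O5-H5 breaks and H5-O2 forms. Three things have to be known beyond this: the height of the barrier, the lengths of O5-O8 and O5-H5 at the transition state, and where on the path that state lies.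

The forecaster reasoned that the two methyl groups on C9 would make the double bond electron-rich and place its occupied orbital high. It reasoned that the five fluorine atoms would pull electron density from the carbonyl and the peroxide unit. It thought they would also lower the accepting orbital of the oxygen-oxygen bond. Both effects were expected to push the barrier down. The forecaster judged the partners well matched and concluded that the transition state should come early. The forecaster expected O5-O8 to stretch noticeably and to stay short of the product separation. It expected the proton transfer to trail the oxygen transfer. H5 should stay essentially bonded to O5, with O5-H5 only slightly stretched.

How high is the barrier, then? Energies are given in electronic energy at PBE0-D3(BJ)/def2-TZVP//B3LYP-D3(BJ)/def2-SVP in the gas phase and a barrier is counted from the complex of the two partners, unless something else is named. The calculation arrives at a barrier of 16.1 kcal/mol in electronic energy above the complex of the two partners at PBE0-D3(BJ)/def2-TZVP//B3LYP-D3(BJ)/def2-SVP in the gas phase. The blind forecast of 12.0 kcal/mol for the barrier in electronic energy above the complex of the two partners at PBE0-D3(BJ)/def2-TZVP//B3LYP-D3(BJ)/def2-SVP in the gas phase was 4.1 kcal/mol too low. What separates the two ends of the path? Next comes a reaction energy of -59.8 kcal/mol in electronic energy between the minima at the two ends of the path at PBE0-D3(BJ)/def2-TZVP//B3LYP-D3(BJ)/def2-SVP in the gas phase.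

Before the geometry, a plainer question has to be settled: does charge pass between the partners on the way up, and in which direction? By bond order is meant the Wiberg bond order in the IAO basis, by charge the IAO charge, at B3LYP-D3(BJ)/def2-SVP. Partner A has given up 0.34 e of charge at the transition state, and partner B has taken up 0.34 e of charge at the transition state. Which pair of frontier orbitals stands closer? The gap from the HOMO of partner A to the LUMO of partner B at B3LYP-D3(BJ)/def2-SVP, 4.3 eV, is smaller than the gap from the HOMO of partner B to the LUMO of partner A at B3LYP-D3(BJ)/def2-SVP, 8.3 eV. And where in partner B does the charge arrive? O8 is one place to look: it goes from -0.17 e on O8 at the reactant end of the path to -0.32 e on O8 at the transition state. O2 is the other, going from -0.41 e on O2 at the reactant end of the path to -0.49 e on O2 at the transition state.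

Now the lengths, one bond at a time. The peroxide link runs from an O5-O8 distance of 1.42 Å at the reactant end of the path to an O5-O8 distance of 1.81 Å at the transition state. The forecast of 1.84 Å for O5-O8 was 0.03 Å too long, which counts as a hit. The bond that holds the proton runs from an O5-H5 distance of 0.99 Å at the reactant end of the path to an O5-H5 distance of 1.00 Å at the transition state. The forecast of 1.02 Å for O5-H5 was 0.02 Å too long, which counts as a hit. How far is H5 from its new partner O2? The distance in question is an H5-O2 distance of 1.70 Å, set against an H5-O2 distance of 1.00 Å at the product end of the path. And how close has O5 come to the two carbons? C6-O5 at the transition state, 2.10 Å, is shorter than C9-O5, 2.18 Å. Against these stand a C6-O5 distance of 1.43 Å at the product end of the path and a C9-O5 distance of 1.45 Å.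

Lengths alone cannot place the saddle point on the path; for that, one has to ask what the bond orders have done. The carbon-carbon bond of partner A stands at a C6-C9 bond order of 1.53 at the transition state. The carboxyl unit shows an O8-C10 bond order of 1.31 beside a C10-O2 bond order of 1.61. How many stages does the whole change take? Along the path the bonds change in one stage. And how far has each bond come at the saddle point? O5-O8 has made 45% of its change in bond order at the transition state, and C6-O5 has made 32% of its change in bond order. C9-O5 has made 23% of its change in bond order, and H5-O2 has made 17% of its change in bond order. O5-H5 has made 7% of its change in bond order. On average the several forming and breaking bonds stand at 25% of their change in bond order. The blind forecast that the transition state would be early holds: the saddle point is early.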